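`N#CC[N:6]=[C:10]=[N:8]CC#N.C[C:3](=[O:2])[OH:1]`

Note to self, start at the reacting atoms: N6 and N8 each carry a methylene group that ends in a cyano group, C10 sits between them with both nitrogens double-bonded to it, and C3 of the acid carries a methyl group beside O2 and O1. Drawn in full: `N#CC[N:6]=[C:10]=[N:8]CC#N.C[C:3](=[O:2])[OH:1]>>C[C:3]([O:2]/[C:10]([NH:6]CC#N)=[N:8]\CC#N)=[O:1]`. The step drawn here, read from left to right, is an addition of a carboxylic acid to a carbodiimide over a ring of six, giving the O-acylisourea.

In the acid, O2 is the carbonyl oxygen, double-bonded to C3, and O1 is the hydroxyl oxygen, holding H1. Two bonds form: C10-O2 is new, joining that carbonyl oxygen to the central carbon of the carbodiimide, and N6-H1 is new as H1 passes from O1 to N6. O1-H1 breaks. C3-O1 rises to a double bond, O2-C3 drops to a single bond, and N6-C10 drops to a single bond. In the product, C10 bears O2, N6 and N8, N6 bears the former H1 and its methylene group, and O1 is the carbonyl oxygen on C3.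

Every barrier here is an electronic energy at B3LYP-D3(BJ)/def2-SVP; each barrier stands above the separated molecules; nothing was optimised in a solvent model: the gas-phase geometries are kept, and the energy in such a model is computed on them as they are. For this step a barrier of 6.1 kcal/mol in a conductor-like polarizable continuum model of acetonitrile stands beside one of 6.7 kcal/mol in the SMD (solvation model based on density) continuum model of acetonitrile, a shift of +0.6 kcal/mol with the change of model. Across the 47 steps counted in this class, the shifts centre on a median of +0.9 kcal/mol, with eight of ten inside +0.6 kcal/mol to +1.2 kcal/mol; this step, itself counted, lies at the lower edge of that span. Should a further step of the class come up, the barrier in the SMD model of acetonitrile is estimated as the one in the conductor-like model of acetonitrile plus 0.9 kcal/mol, plus or minus 0.3 kcal/mol (so far does the span reach from its median); the margin is as wide as the shift scatters in the class and says nothing of a model's accuracy. With this step's own numbers the rule reads 6.1 kcal/mol plus 0.9 kcal/mol, or 7.0 kcal/mol; computed in the SMD model of acetonitrile, the barrier is 6.7 kcal/mol; the gap, 0.3 kcal/mol, lies inside the margin; the barrier in the conductor-like model of acetonitrile, left as it is, lies 0.6 kcal/mol from the value computed in the SMD model of acetonitrile. For steps of this kind the more reliable ωB97M-V/def2-TZVP puts the gas-phase barrier about 6 kcal/mol higher than B3LYP-D3(BJ)/def2-SVP does.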